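What does the step `N#CC1C[O:2][CH2:7]1>>[H][H].N#C[C@H]1C[O+:2]=[C-:7]1` do at its reacting atoms, and how far and which way is its barrier corrected? In `N#CC1C[O:2][CH2:7]1` the ring has four members, three carbons and O2, and C7 is a ring methylene carbon bearing H7a and H7b. C7 is bonded on one side to O2 and on the other to the ring carbon that carries the cyano group, while the second neighbour of O2 is the other ring methylene carbon. Sorted by what happens to the bonds, this step stands with steps that start from one molecule, from two public data sets, recomputed at one level, in which likewise a hydrogen-hydrogen bond forms, two carbon-hydrogen bonds break and a carbon-oxygen single bond becomes a double bond. In the steps of one class the same bonds change and the same ones share an atom; the members have at most 8 non-hydrogen atoms. The reactant is one neutral molecule, and there are two products: dihydrogen, `[H][H]`, and the ring `N#C[C@@H]1[C-:7]=[O+:2]C1`. Both hydrogens of the dihydrogen come from the one carbon C7. C7-H7a breaks, C7-H7b breaks, and H7a-H7b forms in the same step. At the saddle point C7, H7a and H7b form a three-membered ring, and O2 lies outside it. O2-C7 rises to a double bond. In the product O2 bears a formal positive charge, and C7 bears a formal negative charge and no hydrogen. B3LYP-D3(BJ)/def2-SVP, gas phase, for energies, geometries and harmonic frequencies alike; in this class one molecule passes through the saddle point, and both barriers count from the minimum at the reactant end of the path. A barrier with zero-point energy is the electronic barrier plus the change in the energy that vibrations retain at absolute zero. -6.3 kcal/mol: that is the correction of this step, whose barrier is 88.8 kcal/mol in electronic energy and 82.5 kcal/mol with zero-point energy. Over 64 counted steps of the class: a median correction of -6.6 kcal/mol, -7.0 kcal/mol to -6.3 kcal/mol for four in five; this step's correction lies at the upper end of that range. With only the electronic barrier of a further step in hand: take off 6.6 kcal/mol, keep 0.4 kcal/mol as margin; at least four of five counted steps lay inside. Here: 82.2 kcal/mol with the median correction, 82.5 kcal/mol by the calculation: 0.3 kcal/mol apart, inside the margin.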